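What does it take to get across this step, and where along the way does the top of the climb stand? Here is the reaction: `CC(C)C[C@@H:6]1[CH:4]=[CH:7][O:3]1>>CC(C)C/[CH:6]=[CH:4]/[CH:7]=[O:3]`. The step drawn here, read from left to right, is a four-electron ring opening of a 2H-oxete.

Begin with the left-hand structure. It holds a four-membered ring with one oxygen in it. Going round, you meet O3, C6, C4 and C7, and the double bond joins C4 to C7. C6 carries one hydrogen and the isobutyl group, and that chain stays intact on the right-hand side. There the ring is gone: C6 and C4 share a double bond, and O3 sits on C7 as a carbonyl oxygen.

So what has to change? O3-C6 breaks. O3-C7 rises to a double bond. C4-C6 rises to a double bond. C7-C4 drops to a single bond. No pair of atoms gains a bond that it lacked on the left. Do these four changes run as one event, or does the ring open and the rest of the chain adjust afterwards? And does the breaking bond pull charge apart?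

Take the breaking bond. The optimised structures have O3-C6 measuring 1.48 Å at the reactant end of the path, and then O3-C6 measuring 1.97 Å at the transition state.

How far has each bond come? You need a scale for that: charges are IAO charges and bond orders are Wiberg bond orders in the IAO basis, at B3LYP-D3(BJ)/def2-SVP. The saddle point has a bond order of 0.52 for O3-C6 at the transition state, and O3-C6 has made 46% of its change in bond order. The other three bonds on your list stand at a bond order of 1.37 for O3-C7, a bond order of 1.23 for C4-C6 and a bond order of 1.53 for C7-C4. Where does that place the saddle point? The transition state is central, and along the path the bonds change in one stage.

Now the charge question. On the oxygen, the calculation has O3 with a charge of -0.38 e at the reactant end of the path, and then O3 with a charge of -0.44 e at the transition state. On the carbon at the other end of the breaking bond, it has C6 with a charge of 0.12 e at the reactant end of the path, and then C6 with a charge of 0.11 e at the transition state.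

How high is the climb, then? One convention covers the energies from here on: unless something else is named, an energy here is an electronic energy at ωB97M-V/def2-TZVP on geometries from B3LYP-D3(BJ)/def2-SVP in the gas phase, and a barrier is counted from the minimum at the reactant end of the path. Crossing the saddle point costs a barrier of 25.0 kcal/mol in electronic energy above the minimum at the reactant end of the path at ωB97M-V/def2-TZVP//B3LYP-D3(BJ)/def2-SVP in the gas phase.

Does a polar continuum change that picture? Going from the gas phase to a conductor-like polarizable continuum model of acetonitrile at B3LYP-D3(BJ)/def2-SVP, in electronic energy, lowers the barrier, counted from the reactant at its lowest located minimum, by 1.8 kcal/mol.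

And where does the step end? The path closes with a -24.4 kcal/mol reaction energy in electronic energy between the minima at the two ends of the path at ωB97M-V/def2-TZVP//B3LYP-D3(BJ)/def2-SVP in the gas phase.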